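`Br[c:8]1o[cH:2][cH:6][cH:5]1.O=C[CH:9]=[CH2:3]`

Six atoms carry all the change in this step: C8, C5, C6 and C2 of the bromofuran `Br[c:8]1[cH:5][cH:6][cH:2]o1`, and C9 and C3 of the enal `[CH2:3]=[CH:9]C=O`. At the saddle point these reacting atoms form a ring of six, and the approach is exo with the enal s-cis. Reading the drawn structures, C8 bears the bromine and sits next to the ring oxygen, and C2 is the carbon on the other side of that oxygen. C3 is the methylene end of the enal, and C9 is the carbon that holds the aldehyde group. The bond C8-C3 forms and the bond C2-C9 forms. Inside the old furan, C8-C5 drops to a single bond, C6-C2 drops to a single bond, and C5-C6 rises to a double bond. The alkene bond C3-C9 drops to a single bond. What comes out is the oxygen-bridged bicycle `O=C[C@H:9]1[CH2:3][C@:8]2(Br)[CH:5]=[CH:6][C@H:2]1O2`, with the bromine at the bridgehead C8 and the aldehyde group on C9.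

The saddle point and the minima on both sides were located at B3LYP-D3(BJ)/def2-SVP. How high is the barrier there, and what do the other levels make of the same structures? A word on conventions comes before any energy: unless something else is named, an energy here is an electronic energy at B3LYP-D3(BJ)/def2-SVP in the gas phase, and a barrier is counted from the separated molecules.

For the geometry's own level the calculation gives a 15.2 kcal/mol barrier in electronic energy above the separated molecules at B3LYP-D3(BJ)/def2-SVP in the gas phase. Keeping to that name and changing the basis set, one finds an 18.7 kcal/mol barrier in electronic energy above the separated molecules at B3LYP-D3(BJ)/def2-TZVP//B3LYP-D3(BJ)/def2-SVP in the gas phase. The next level in the series yields an 11.8 kcal/mol barrier in electronic energy above the separated molecules at PBE0-D3(BJ)/def2-SVP//B3LYP-D3(BJ)/def2-SVP in the gas phase. The remaining one returns a 19.2 kcal/mol barrier in electronic energy above the separated molecules at ωB97M-V/def2-TZVP//B3LYP-D3(BJ)/def2-SVP in the gas phase.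

What does the step release? At the geometry's own level the answer is a -10.6 kcal/mol reaction energy in electronic energy between the separate, relaxed molecules of the two sides at B3LYP-D3(BJ)/def2-SVP in the gas phase. Next in the series stands a -6.5 kcal/mol reaction energy in electronic energy between the separate, relaxed molecules of the two sides at B3LYP-D3(BJ)/def2-TZVP//B3LYP-D3(BJ)/def2-SVP in the gas phase. Then comes a -19.5 kcal/mol reaction energy in electronic energy between the separate, relaxed molecules of the two sides at PBE0-D3(BJ)/def2-SVP//B3LYP-D3(BJ)/def2-SVP in the gas phase. The series closes with a -15.7 kcal/mol reaction energy in electronic energy between the separate, relaxed molecules of the two sides at ωB97M-V/def2-TZVP//B3LYP-D3(BJ)/def2-SVP in the gas phase.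

Now the differences in the barrier, in the same order of levels. Set against B3LYP-D3(BJ)/def2-SVP, B3LYP-D3(BJ)/def2-TZVP//B3LYP-D3(BJ)/def2-SVP raises the barrier, counted from the separated molecules, by 3.5 kcal/mol, both in electronic energy in the gas phase. Set against B3LYP-D3(BJ)/def2-SVP, PBE0-D3(BJ)/def2-SVP//B3LYP-D3(BJ)/def2-SVP lowers the barrier, counted from the separated molecules, by 3.3 kcal/mol, both in electronic energy in the gas phase. Set against B3LYP-D3(BJ)/def2-SVP, ωB97M-V/def2-TZVP//B3LYP-D3(BJ)/def2-SVP raises the barrier, counted from the separated molecules, by 4.1 kcal/mol, both in electronic energy in the gas phase.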